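Let us start with what stands on the board. The first molecule, `O=[C:4]=[CH:5]Cl`, is a ketene: C4 carries the oxygen by a double bond and is joined by another double bond to C5, and C5 bears a chlorine and a hydrogen. The second molecule, `CO[C:9](OC)=[CH2:8]`, has a methylene end, C8, doubly bonded to C9, and C9 carries two methoxy groups. The product `CO[C:9]1(OC)[C:4](=O)[C@H:5](Cl)[CH2:8]1` is a four-membered ring with a keto group. Two new bonds are needed: C5-C8 forms and C4-C9 forms. In the drawing C5-C4 drops to a single bond, and C9-C8 drops to a single bond as well.

What would one expect from these drawings alone? A forecaster who saw only the structures reasoned that the methylene end C8 should be the nucleophilic carbon, pushed by the two methoxy groups on C9. It reasoned that C8 would build its bond to C5 ahead of the closure between C4 and C9. The forecaster thought that the methoxy groups would support positive charge on C9, so that the path should run in two stages through one saddle point. The forecaster argued that the pairing of the two partners should keep the barrier small. It reasoned that the transition state would then be early.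

Now we walk along the path, and we need our conventions on the board. For the energies, the level is B3LYP-D3(BJ)/def2-SVP in the gas phase and the energies are given in electronic energy, unless something else is named; a barrier is counted from the complex of the two partners. For the bonds, charges are IAO charges and bond orders are Wiberg bond orders in the IAO basis.

We begin at the reactant end of the stretch and look at how the two carbon pairs stand to each other: at 1% of the stretch of the path in which the bonds change the electronic energy at B3LYP-D3(BJ)/def2-SVP in the gas phase is 9.9 kcal/mol above the complex of the two partners, with C5-C8 at 2.70 Å (bond order 0.02), C4-C9 at 2.40 Å (0.08).

The next thing to ask is how high the top of the path lies. The calculation gives a 27.6 kcal/mol barrier in electronic energy above the complex of the two partners at B3LYP-D3(BJ)/def2-SVP in the gas phase. Beside it, on the same geometry, stands a 31.1 kcal/mol barrier in electronic energy above the complex of the two partners at ωB97M-V/def2-TZVP//B3LYP-D3(BJ)/def2-SVP in the gas phase. On the height, then, the blind forecast of 9.0 kcal/mol for the barrier in electronic energy above the complex of the two partners at B3LYP-D3(BJ)/def2-SVP in the gas phase lies 18.6 kcal/mol under the calculated value.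

Where along the stretch is that top? The transition state comes at 44% of the stretch of the path in which the bonds change. As to its position, the blind forecast that the transition state would be early does not hold: judged by how far the bond changes have come, the transition state is central.

Which of the two new bonds is the one to watch at the saddle point? There, at the transition state, C5-C8 is less advanced than C4-C9. Concerning the sequence over the whole path, the blind forecast that C5-C8 would change before C4-C9 along the path does not hold: along the path C4-C9 changes before C5-C8.

Beyond the top we look at the same two carbon pairs once again, now on the product side: at 75% of the stretch of the path in which the bonds change the electronic energy at B3LYP-D3(BJ)/def2-SVP in the gas phase is 19.0 kcal/mol above the complex of the two partners, with C5-C8 at 2.08 Å (bond order 0.70), C4-C9 at 1.57 Å (0.83).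

What remains is the shape of the path between these points. The blind forecast that the path would run in two stages does not hold: the path has a single stage.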